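The bonds to be made and broken stand in the labelled reaction `C[C@@]1(CO)C[C@H:4]2[C:7](=O)[O:2][C@@H:9]1[CH:8]=[CH:1]2>>O=[C:7]=[O:2].C[C@@]1(CO)C[CH:4]=[CH:1][CH:8]=[CH:9]1`. As drawn, from left to right, this step is a retro-Diels-Alder loss of carbon dioxide from the bicyclic adduct of a 2-pyrone and an alkene. C4-C7 and C9-O2 break, and the drawing shows no new bond between unbonded atoms. The reactant is a bicyclic lactone with C4 and C9 as bridgeheads, each bearing one hydrogen. Three two-atom bridges join them: C7 and O2 form the ester link, C1 and C8 the alkene, and the third bridge runs from a methylene on C4 to a ring carbon on C9. That ring carbon carries a methyl group and a hydroxymethyl group, and it stands directly on the bridgehead C9. C7 holds a carbonyl oxygen besides O2. O2-C7 rises to a double bond, and C7 leaves with both oxygens as carbon dioxide. In the six-membered carbocycle, C1-C8 drops to a single bond, and C4-C1 and C8-C9 each rise to a double bond. This ring is the cyclohexadiene product. Nothing was optimised in a solvent model: the gas-phase geometries are kept, and the energy in such a model is computed on them as they are; barriers are heights above the reactant at its lowest located minimum; all barriers rest on electronic energies from B3LYP-D3(BJ)/def2-SVP. For this step the calculation gives a barrier of 28.7 kcal/mol in a conductor-like polarizable continuum model of acetonitrile and of 29.1 kcal/mol in the SMD (solvation model based on density) continuum model of acetonitrile: a change of +0.4 kcal/mol. With 400 steps of this class counted, eight of ten shifts lie from +0.1 kcal/mol to +0.4 kcal/mol, around a median of +0.3 kcal/mol; this step, itself counted, lies at the upper edge of that span. Turning to a further step of this class, add 0.3 kcal/mol to its barrier in the conductor-like model of acetonitrile to estimate the one in the SMD model of acetonitrile, the margin being 0.2 kcal/mol (so far does the span reach from its median); such a margin leaves each model's own error aside; at 0.2 kcal/mol the margin is over half of the median's 0.3 kcal/mol: the rule says which way the barrier shifts rather than how far. With this step's own numbers the rule reads 28.7 kcal/mol plus 0.3 kcal/mol, or 29.0 kcal/mol; computed in the SMD model of acetonitrile, the barrier is 29.1 kcal/mol, so that 0.1 kcal/mol lies between the two, inside the margin; without the 0.3 kcal/mol of the rule the gap is 0.4 kcal/mol.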